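`Clc1ccc(-c2cn[c:2]([N:4]=[N+:6]=[N-:8])[n:5]c2)cc1`

One bond to make, N5-N8, and nothing to break outright. N5 is a ring nitrogen, N8 is the terminal nitrogen of the azide group, and the new N5-N8 bond closes a ring. In the same step C2-N4, drawn as a single bond from the ring carbon to the azide group, gains double-bond character. The whole change, labelled: `Clc1ccc(-c2cn[c:2]([N:4]=[N+:6]=[N-:8])[n:5]c2)cc1>>Clc1ccc(-c2cn[c:2]3[n:4][n:6][n:8][n:5]3c2)cc1`.

Starting material: `[N-:8]=[N+:6]=[N:4][c:2]1ncc(-c2ccc(Cl)cc2)c[n:5]1`. Its core is a pyrimidine ring, six-membered, with two nitrogens. C2 is the ring carbon between those two nitrogens, and it carries the azide group through N4. The chain runs N4, N6, N8, with a formal plus charge on N6 and a formal minus charge on N8. N5 is one ring neighbour of C2. The other ring neighbour is the unlabelled nitrogen, equivalent to N5 by connectivity; as drawn, the ring closes at N5. Across the ring from C2 stands the carbon bearing the chlorophenyl group, with the chlorine para to the link. The two ring carbons on either side of that carbon carry one hydrogen each.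

Product: `Clc1ccc(-c2cnc3nnnn3c2)cc1`, with labels `Clc1ccc(-c2cn[c:2]3[n:4][n:6][n:8][n:5]3c2)cc1`. It is neutral as drawn, with both formal charges gone. Two rings now share a side: a five-membered ring with four nitrogens and one carbon, fused to the original six-membered ring. Going round the new ring: C2, N4, N6, N8, N5, back to C2. C2 and N5 are the two fusion atoms, and N5 is now bonded to C2, N8 and a ring carbon. The unlabelled ring nitrogen stays bonded to C2, and the chlorophenyl group stays on its original carbon of the six-membered ring.

38 reactions that we have computed ourselves make up a card of this reaction's class: each, as drawn, an azide-tetrazole ring closure, each with a path that joins its two ends; all of them start from a 2-azidopyrimidine with a group at position 5. At ωB97M-V/def2-TZVP//B3LYP-D3(BJ)/def2-SVP in the gas phase, all energies are electronic; a barrier counts from the minimum at the reactant end of the path. The card's median barrier is 24.2 kcal/mol, and eight of ten of its barriers lie between 23.9 kcal/mol and 24.5 kcal/mol. The card's test on itself: each member is left out in turn and given the median of the others; the mean absolute error is 0.2 kcal/mol, and 100% of the estimates lie within two kcal/mol. This reaction's own estimate, made without it, is 24.2 kcal/mol. The barrier from the calculation itself is 24.1 kcal/mol. That lies inside the span of the card's middle eight tenths. The estimate missed by 0.1 kcal/mol, too high; that is about as large as the card's mean error of 0.2 kcal/mol. At the saddle point, for N5-N8 the card's middle eight tenths run from 1.93 Å to 1.94 Å, the card's estimate is 1.93 Å, the calculated length 1.93 Å. Judged by how far the bond changes have come, the transition state is early.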